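Start with the groups, all readable in `C/[C:4](=[CH:6]/[C:9](C1OCCO1)=[O:7])[O:8][SiH:3](C)C>>C[C:4](/[CH:6]=[C:9](/C1OCCO1)[O:7][SiH:3](C)C)=[O:8]`. C4 carries a methyl group and O8, and O8 is tied to Si3. Si3 carries two methyl groups and one hydrogen, so the silicon sits on O8 as a dimethylsilyl group. C6 is the next atom along the chain, a carbon with one hydrogen, double-bonded to C4. C9 stands on the other side of C6: it is a carbonyl carbon with O7 as its oxygen, and its remaining substituent is a dioxolane ring, joined through the ring carbon between the two ring oxygens. That ring has five members, two of them oxygen, and nothing in it changes. As drawn, O8 and C9 stand on the same side of the double bond between C4 and C6.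

Now compare the two ends of the arrow. On the left, silicon is on O8 and the carbonyl is at C9. On the right, silicon is on O7 and the carbonyl is at C4, with the carbon-carbon double bond now between C6 and C9. The chain O8, C4, C6, C9, O7 stays in one piece, with three carbons between the two oxygens, and Si3 is the one atom that changes partners. Its two methyl groups and its hydrogen stay on it. Silicon passes from one oxygen to the other, and the carbonyl and the carbon-carbon double bond trade places along the chain.

Each number in a solvent rests on single points at the gas-phase geometries, in electronic energy at B3LYP-D3(BJ)/def2-SVP, and is set against the gas phase; the barrier is counted from the minimum at the reactant end of the path; up to 0.5 kcal/mol counts as about the same. For this silyl transfer the calculation finds a barrier of 6.1 kcal/mol in the gas phase. With the conductor-like model, acetonitrile lowers the barrier by 0.1 kcal/mol; toluene lowers it by 0.1 kcal/mol: both count as about the same as in the gas phase. With SMD, acetonitrile lowers the barrier by 0.5 kcal/mol; toluene lowers it by 0.2 kcal/mol: both count as about the same as in the gas phase. For each solvent the two continuum models, the conductor-like one and SMD, give barriers within 0.5 kcal/mol of each other. Charges are IAO charges. The labelled atoms are silicon Si3, the oxygens O7 and O8, and the chain carbons C4, C6 and C9: O7-Si3 forms, O8-Si3 breaks, C9-C6 and C4-O8 each rise to a double bond, and O7-C9 and C6-C4 each drop to a single bond. At the transition state the labelled atoms bear about as much charge, signs aside, as at the reactant end of the path. In every 100 steps computed alike whose labelled atoms bear about as much charge, signs aside, at the transition state, acetonitrile in the conductor-like model lowers the barrier in 46, raises it in 18 and leaves it about the same in 36: this step belongs to the 36 with about the same barrier; in SMD acetonitrile leaves this step's barrier about the same.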